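On seeing the structures, the forecaster thought of a cycloaddition in which a diazo compound adds across an alkene. The drawn molecules say this much: partner A is `COC(=O)[C:9](C#N)=[N+:6]=[N-:1]`, which bears N1, N6 and C9, and partner B is `[CH2:8]=[CH:3]CC#N`, which bears C3 and C8. C9 carries a methyl ester group and a cyano group and is joined to N6, which is joined to the terminal N1. In the alkene, C3 carries a cyanomethyl group and C8 is the unsubstituted methylene end. In the product C9-C3 forms and N1-C8 forms, so a ring of five atoms closes, made of C9, N6, N1, C8 and C3; the alkene bond C3-C8 drops to a single bond, as does the diazo bond C9-N6.

The forecaster reasoned that the two groups on C9 would leave the diazo compound poor in electrons. It reasoned that the empty orbital of the diazo compound would therefore meet the filled orbital of the alkene. The forecaster judged that the cyanomethyl group, set off by one saturated carbon, would change the alkene's ability to give electrons only mildly. A barrier on the easy side for a cycloaddition of this kind was expected as a result. For the geometry, the forecaster argued that a fully substituted C9 meeting the substituted C3 should keep that contact somewhat stretched, while the contact of N1 with C8 was expected to be slightly tighter. The forecaster pictured both fragments as only mildly bent out of their starting shapes, and it reasoned that the saddle point would therefore come early.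

The geometry comes before any energy. At the optimised saddle point the reacting atoms form a ring of five atoms, and the ester carbonyl group is s-trans to the C9-N6 bond, with C9-C3 measuring 2.27 Å at the transition state. On this carbon-carbon contact, the forecast of 2.35 Å for C9-C3 is 0.08 Å longer than the calculated value and counts as a hit. The second contact of the same structure has N1-C8 measuring 2.04 Å. The forecast of 2.28 Å for N1-C8 is 0.24 Å longer than the calculated value.

How high does this structure lie? For what comes next, energies are given in electronic energy at ωB97M-V/def2-TZVP//B3LYP-D3(BJ)/def2-SVP in the gas phase, unless something else is named, and a barrier is counted from the separated molecules. With several functionals applied to the same geometries, with the saddle point and the minima on both sides kept as optimised at B3LYP-D3(BJ)/def2-SVP, the barrier in electronic energy above the separated molecules in the gas phase comes to 13.8 kcal/mol at B3LYP-D3(BJ)/def2-SVP, 22.0 kcal/mol at B3LYP/6-31G(d), 16.5 kcal/mol at M06-2X/6-31G(d), 22.2 kcal/mol at M06-2X/def2-TZVP and 20.4 kcal/mol at ωB97M-V/def2-TZVP. The value to carry onward is a 20.4 kcal/mol barrier in electronic energy above the separated molecules at ωB97M-V/def2-TZVP//B3LYP-D3(BJ)/def2-SVP in the gas phase. Regarding that height, the blind forecast of 16.0 kcal/mol for the barrier in electronic energy above the separated molecules at ωB97M-V/def2-TZVP//B3LYP-D3(BJ)/def2-SVP in the gas phase lies 4.4 kcal/mol under the calculated value.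

What remains is how far the bonds have come at the saddle point. As a convention, by bond order is meant the Wiberg bond order in the IAO basis, by charge the IAO charge, at B3LYP-D3(BJ)/def2-SVP. In the new carbon-carbon bond, C9-C3 has covered 37% of the way to its product bond order at the transition state, and in the new nitrogen-carbon bond, N1-C8 has covered 44% of the way to its product bond order. Over the pair, the two forming bonds have made 40% of their change in bond order on average. Where this places the saddle point on the path: the blind forecast that the transition state would be early does not hold: this is a central transition state.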